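Start with the ring of reacting atoms: at the saddle point of `N[C:1]1([CH2:2][C:6](=O)O)C[CH2:5]1>>N[C:1](C[CH2:5][C:6](=O)O)=[CH2:2]` it has four atoms, C1, C2, C6 and C5. The steps of one class all share one pattern of changing bonds between the same elements; in this step a carbon-carbon bond forms, two carbon-carbon bonds break and a carbon-carbon single bond becomes a double bond; the members are steps that start from one molecule, taken from two public data sets and computed anew. In the steps of one class the same bonds change and the same ones share an atom; the members have at most 10 non-hydrogen atoms. The reactant, `N[C:1]1([CH2:2][C:6](=O)O)C[CH2:5]1`, is an aminocyclopropane with an acetic acid side chain: its three-membered carbon ring is made of C1, C5 and one unlabelled methylene carbon. C1 is the substituted ring carbon and bears the amino group and the side chain, while C5 is a plain ring methylene. In the side chain, C2 is a methylene carbon linking C1 to C6, and C6 is the carbon of the carboxylic acid group, with its carbonyl oxygen and its hydroxyl group. Now the changes. C1-C5 breaks, which opens the three-membered ring at the substituted carbon. C2-C6 breaks, which takes the carboxylic acid group off the side chain. C5-C6 forms, and this puts that group on the former ring methylene. C1-C2 rises to a double bond. The product, `[CH2:2]=[C:1](N)C[CH2:5][C:6](=O)O`, is an open-chain enamine acid: new in it are the C5-C6 bond and the C1-C2 double bond, with C1 bearing the amino group, C2 standing as a terminal methylene and C5 bearing the carboxylic acid group. The two barriers are taken from the minimum at the reactant end of the path; one level serves throughout, B3LYP-D3(BJ)/def2-SVP, for geometries and harmonic frequencies too; free energies are for an ideal gas at 1 atm, 298.15 K; in this class one molecule passes through the saddle point. To the electronic barrier are added the changes in zero-point energy and thermal enthalpy and the entropy term, which is minus the temperature times the change in entropy. This step's barrier goes from 53.4 kcal/mol in electronic energy to 52.3 kcal/mol in free energy: by -1.1 kcal/mol. The class is counted over 406 steps: their median correction is -2.1 kcal/mol, and four in five of them fall between -3.5 kcal/mol and -1.0 kcal/mol; the step told here lies inside that range. With 2.1 kcal/mol taken off, the electronic barrier met the barrier in free energy within 1.4 kcal/mol in at least four of five counted steps; the same serves for a further step of the class. For this step the median correction gives 51.3 kcal/mol, the computed barrier 52.3 kcal/mol: a gap of 1.0 kcal/mol, inside the margin.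

How often such an estimate holds was counted on some computed cases of the class; for further cases it may hold less often.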